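Which bonds have to be made and broken in `CC(C)(C)[C:9]1=[CH:5][S:4][C:7](C)(C)[CH:2]=[CH:3]1>>CC(C)(C)/[C:9](=[CH:3]/[CH:2]=[C:7](C)C)[CH:5]=[S:4]`?

As drawn, from left to right, this step is a six-electron ring opening of a 2H-thiopyran, in which the bond from sulfur to the saturated ring carbon breaks, to an open-chain thiocarbonyl compound with a cis middle double bond.

The one bond that breaks is S4-C7. No new bond joins two atoms that were apart in the ring.

What does the reactant carry at these atoms? It is a six-membered ring running S4, C5, C9, C3, C2, C7 and back to S4, with double bonds at C9-C5 and C2-C3. C7 is the saturated ring carbon and bears two methyl groups. C9 bears a tert-butyl group, and C5, C3 and C2 bear one hydrogen each. S4 has two single bonds, one to C5 and one to C7.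

How do the other bonds change? S4-C5 rises to a double bond, and C9-C5 drops to a single bond. C3-C9 rises to a double bond, C2-C3 drops to a single bond, and C7-C2 rises to a double bond.

What is new in the product? S4 now has a single neighbour, C5, and stands at the end of a side arm on C9. C7 closes the chain at its other end, with its two methyl groups on a carbon that is now doubly bonded.

Harmonic frequencies, geometries and energies all come from B3LYP-D3(BJ)/def2-SVP; an ideal gas, 1 atm, 298.15 K; both barriers are heights above the reactant at its lowest located minimum; throughout this class one molecule passes through the saddle point. The Gibbs free energy of activation is the electronic barrier plus the changes in zero-point energy and thermal enthalpy, plus the entropy term, which is minus the temperature times the change in entropy. -1.9 kcal/mol: that is the correction of this step, whose barrier is 25.3 kcal/mol in electronic energy and 23.4 kcal/mol in free energy. A lone molecule gives up neither its translation nor much of its rotation on the way up, so the entropy term stays small: -0.5 kcal/mol. 290 steps of the class are counted: their median correction is -1.6 kcal/mol, and four of five run from -2.0 kcal/mol to -1.2 kcal/mol; this step's correction lies inside that range. With 1.6 kcal/mol taken off, the electronic barrier met the barrier in free energy within 0.4 kcal/mol in at least four of five counted steps; the same serves for a further step of the class. On this step the rule predicts 23.7 kcal/mol, the calculation finds 23.4 kcal/mol, 0.3 kcal/mol away, inside the margin.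

How often such an estimate holds was counted on some computed cases of the class; for further cases it may hold less often.

B3LYP-D3(BJ)/def2-SVP puts this step's electronic barrier too low: on the same geometries ωB97M-V/def2-TZVP gives 33.6 kcal/mol.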